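A: In `N(c1c2c(cccc2n[nH]1)OCc1cc(Cl)c(cc1)Cl)([C:6](=[O:1])[O:2][C:4](C)([CH3:7])C)[C@@H]1C[C@H](C(OC)=O)CCC1>>c1(Cl)cc(ccc1Cl)COc1c2c([nH]nc2ccc1)N([C@@H]1C[C@@H](CCC1)C(OC)=O)[C:6](=[O:2])[OH:1].C[C:4](C)=[CH2:7]`, O1-H7 forms, while O2-C4 and C7-H7 break.

B: H7 sits on C7 in the reactant and on O1 in the product. What surrounds those atoms?

A: C4 bears O2, C7 and two methyl groups. O2 links C4 to the carbonyl carbon C6, and C6 also carries O1 and a nitrogen. The other two groups on that nitrogen are a six-membered carbon ring with a methyl ester and a fused pair of rings.

The drawing shows a loss of isobutene from a tert-butyl carbamate.

B: What else differs between the two drawings?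

A: In the product, C6-O1 turns into a single bond and C6-O2 becomes double, while C4-C7 turns into a double bond in the isobutene.

B: Then the transition state. Is H7 nearer to C7 or to O1 there, and how long is O2-C4?

A: The saddle point shows 1.39 Å for O1-H7 and 2.20 Å for O2-C4 and 1.26 Å for C7-H7 in the transition structure.

B: What are the values on either side?

A: The reactant has O2-C4 at 1.46 Å at the path's start and C7-H7 at 1.09 Å at the path's reactant end. The product has O1-H7 measuring 0.98 Å at the product end.

B: Lengths alone cover only part of the question. What else describes these bonds?

A: GFN2-xTB gave the Wiberg bond orders. For the two breaking bonds, the saddle point has a bond order of 0.19 for O2-C4 in the transition structure and a bond order of 0.53 for C7-H7. The new bond shows a bond order of 0.29 for O1-H7.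

B: And the bonds around C6, with C4-C7 beside them?

A: Around the carbonyl carbon we find a bond order of 1.34 for C6-O1 and a bond order of 1.46 for C6-O2. Beside them stands a bond order of 1.38 for C4-C7.

B: How high is the barrier?

A: Counting starts at the starting minimum, with gas-phase electronic energy. The energies and structures are those of OrbMol v2, a neural network potential. The potential approximates ωB97M-V in def2-TZVPD. Every electronic energy holds a correction from a small network taught on similar steps at the potential's target DFT level. The computation shows a 41.3 kcal/mol barrier. A single starting conformer underlies the barrier.

B: And where does the step come out?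

A: The step has a 12.1 kcal/mol reaction energy, between the two end minima, the products staying together as one complex. The electronic energies contain no zero-point energy, while a hydrogen moves in this step.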